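Notes to self on the ring fragmentation `C[CH:8]1[C:5](=O)[O:7][CH:4]([OH:1])[CH:6]1C>>[H]/[O+:1]=[C-:4]\[H].C/[CH:8]=[CH:6]\C.O=[C:5]=[O:7]`. Start from the drawing of `C[CH:8]1[C:5](=O)[O:7][CH:4]([OH:1])[CH:6]1C`. The ring has five atoms: C4, C6, C8, C5 and O7. C4 carries the hydroxyl oxygen O1 and is also bonded to the ring oxygen O7. C5 is the carbonyl carbon, bonded to O7 and to C8. C6 and C8 are neighbours, and each carries a methyl group and a hydrogen.

Three ring bonds go. C4-C6 breaks, C8-C5 breaks, and C4-O7 breaks. That cuts the ring into three fragments: `[H]/[C-:4]=[O+:1]\[H]` from C4 and O1, `C/[CH:8]=[CH:6]\C` from C6 and C8 with their methyl groups, and `O=[C:5]=[O:7]` from C5, O7 and the carbonyl oxygen. The bond C6-C8 rises to a double bond, and so do C5-O7 and, as drawn, C4-O1.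

What would one expect from the structures alone? The forecaster reasoned that one fragment is a carbene, so the step should cost a lot of energy overall. It thought that the stable carbon dioxide and the alkene would only partly pay for this. The forecaster expected a barrier of the kind that thermal ring fragmentations breaking three bonds at once tend to show. On the sequence, the forecaster argued that C4 has two oxygen neighbours whose lone pairs should support a cation-like centre there. Stretching C4-C6 was therefore expected to be the cheapest distortion and to come before C8-C5. The forecaster pictured charge building on C6 and pushing toward C8, which would then expel the carboxyl part. It reasoned that the products lie high in energy, so the transition state should be late. The forecaster concluded that the staggered breaking would give the path two stages through a single transition state.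

Conventions before any numbers: unless something else is named, an energy here is an electronic energy at B3LYP-D3(BJ)/def2-SVP in the gas phase, and a barrier is counted from the minimum at the reactant end of the path. Also, bond orders are Wiberg bond orders in the IAO basis.

Now walk the path from the reactant end, watching the three ring bonds around C4 and C5. The calculation gives this starting picture of the ring: 1% into the stretch of the path in which the bonds change, the electronic energy at B3LYP-D3(BJ)/def2-SVP in the gas phase stands at 18.9 kcal/mol above the minimum at the reactant end of the path; C4-C6 is 1.72 Å long (bond order 0.93), C8-C5 is 1.59 Å long (0.92), C4-O7 is 1.60 Å long (0.81).

Next thing to look at is the middle of the stretch, where the three bond orders can be set side by side. According to the calculation, 49% into that stretch the energy stands at 98.6 kcal/mol; C4-C6 is 2.23 Å long (bond order 0.51), C8-C5 is 2.06 Å long (0.50), C4-O7 is 1.96 Å long (0.42).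

How do the individual bonds place themselves? For the two carbon-carbon bonds, C4-C6 reaches half of its change at 50% of the stretch of the path in which the bonds change, and C8-C5 reaches half of its change at 51% of that stretch. For the carbon-oxygen bond, C4-O7 reaches half of its change at 47% of that stretch. On the sequence: the blind forecast that C4-C6 would change before C8-C5 along the path stays open: the calculation does not settle it. On the shape of the path: the forecast that the path would run in two stages does not hold: the path has a single stage.

Where does the top of the climb sit? In the calculation, the transition state comes at 66% of the stretch of the path in which the bonds change. There, at the transition state, C4-C6 and C8-C5 are about equally far along, and at the transition state, C4-C6 and C4-O7 are about equally far along. On the position: the blind forecast that the transition state would be late holds: judged by how far the bond changes have come, the transition state is late.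

How high is the top? The calculation gives a barrier of 106.5 kcal/mol in electronic energy above the minimum at the reactant end of the path at B3LYP-D3(BJ)/def2-SVP in the gas phase. The single-point check on the same geometries gives a barrier of 113.5 kcal/mol in electronic energy above the minimum at the reactant end of the path at ωB97M-V/def2-TZVP//B3LYP-D3(BJ)/def2-SVP in the gas phase. On the height: the blind forecast of 65.0 kcal/mol for the barrier in electronic energy above the minimum at the reactant end of the path at B3LYP-D3(BJ)/def2-SVP in the gas phase came out 41.5 kcal/mol too low.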